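The question is which bonds the step `N[c:1]1[n:3][cH:5][c:4](N)[nH:9]1>>[H]/[N:9]=[C:4](\N)[CH:5]1[N:3]=[C:1]1N` makes and breaks, and what barrier it has. The bond C1-C5 has to be made and the bond N9-C1 has to be broken. In this step a carbon-carbon bond forms, an aromatic carbon-nitrogen bond breaks, two aromatic carbon-nitrogen bonds become double bonds, an aromatic carbon-carbon bond becomes a single bond and an aromatic carbon-nitrogen bond becomes a single bond; the steps of its class, steps that start from one molecule, taken from two public data sets and computed anew, all share this pattern of bonds between the same elements. Membership goes by the changing bonds and by which of them share an atom, not by what else the molecule bears; the largest member has 9 non-hydrogen atoms. The reactant is an imidazole, a five-membered aromatic ring that runs C1, N3, C5, C4, N9 and back to C1. C1 stands between the ring nitrogens N3 and N9 and carries an amino group. C4 carries the second amino group and is bonded to C5 and N9. C5 carries a hydrogen, N9 carries a hydrogen, and N3 carries none. C1 and C5 are linked through N3 in the reactant, and they are the two ends of the new bond. The product is an isomer of the reactant. N9-C1 breaks, which opens the five-membered ring. C1-C5 forms, and C1, C5 and N3 make up a new three-membered ring, an azirine. C4-C5 drops to a single bond, C5-N3 drops to a single bond, and N9-C4 rises to a double bond. C1, with its amino group, now has a double bond to N3 in the ring. C5 now bears C4 outside the ring, and N9 with its hydrogen and the second amino group make C4 the centre of an amidine group. The two barriers are taken from the minimum at the reactant end of the path; one level serves throughout, B3LYP-D3(BJ)/def2-SVP, for geometries and harmonic frequencies too; free energies are for an ideal gas at 1 atm, 298.15 K; in this class one molecule passes through the saddle point. A Gibbs free energy of activation adds to the electronic barrier the changes in zero-point energy, thermal enthalpy and, times minus the temperature, entropy. A correction of -3.2 kcal/mol leads from this step's barrier of 79.5 kcal/mol in electronic energy to 76.3 kcal/mol in free energy. One molecule keeps its translation and nearly all its rotation: the entropy term alone comes to -0.1 kcal/mol. In the 51 steps counted for this class the median correction is -4.2 kcal/mol, four in five from -5.1 kcal/mol to -3.2 kcal/mol; this step's correction lies at the upper end of that range. A margin of 1.0 kcal/mol around the electronic barrier less 4.2 kcal/mol took in at least four in five of these steps: keep it for a further step. The rule's answer for this step is 75.3 kcal/mol, the calculated barrier 76.3 kcal/mol; they part by 1.0 kcal/mol: inside the margin.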